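How far along its path does the saddle point of this step lie, and where does that place it among the steps of its class? The groups on and next to the reacting atoms can be read off the reaction as drawn: `N#CC[C:4](COC/[CH:9]=[CH:3]/[CH:5]=[CH2:1])=[CH2:2]>>N#CC[C@:4]12COC[C@H:9]1[CH:3]=[CH:5][CH2:1][CH2:2]2`. As drawn, from left to right, this step is an intramolecular Diels-Alder reaction.

The reactant is one open chain that holds a single ether oxygen. At one end of the chain stand four carbons in a row, C1, C5, C3 and C9, with the double bonds C1-C5 and C3-C9 joined through the single bond C5-C3. These four atoms are the diene. C1 is a methylene end with two hydrogens and no other group. C5 and C3 carry one hydrogen each and no other group. C9 carries one hydrogen and a methylene group, and that methylene group is bound to the ether oxygen. The partner within the same molecule is the double bond C2-C4. C2 is a methylene end as well. C4 carries no hydrogen: it bears a cyanomethyl group and a second methylene group, which is bound to the ether oxygen. The oxygen and its two methylene groups thus make a tether of three atoms from C9 to C4. Of the four carbons that gain a new bond, C9 and C4 bear the tether, while C1 and C2 bear hydrogen alone.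

Now the bonds. C1-C2 forms, a new bond between the two methylene ends. C9-C4 forms, a new bond between the two carbons that carry the tether. C1-C5 drops to a single bond. C3-C9 drops to a single bond. C2-C4 drops to a single bond. C5-C3 rises to a double bond, the one carbon-carbon double bond of the product. No bond breaks as drawn.

The product is bicyclic. C1, C2, C4, C9, C3 and C5 make up a six-membered ring. C4, C9, the two methylene groups of the tether and the oxygen make up a five-membered ring, and the two rings share the bond C9-C4. C4 now has four carbon neighbours, one of them the methylene group of the cyanomethyl group. The cyano group itself is no part of the change: none of its atoms is among those whose bonds change.

At B3LYP-D3(BJ)/def2-SVP in the gas phase: electronic energies, counted from the minimum at the reactant end of the path; a bond's progress is the share made of its change in Wiberg bond order between the path's two ends. 18.0 kcal/mol is the barrier, -36.9 kcal/mol the reaction energy. The saddle point in numbers: C1-C2 2.19 Å (bond order 0.40) and C9-C4 2.33 Å (bond order 0.29). 35%: so far, on the mean, the two forming bonds have come at the saddle point; over 166 steps of the class, computed alike, the median is 35%, and the middle eight tenths run from 33% to 38%: this step lies inside that span. Cut in two at their median reaction energy, -36.3 kcal/mol, these steps part so: the more downhill half has its saddle points at a median of 34%, the other half at 37%: in this class the bonds have come less far at the saddle points of the more downhill steps; this step is of the more downhill half. From class to class: of the 87 classes computed alike, the third whose median reaction energies are the most downhill (-107.9 kcal/mol to -31.5 kcal/mol) has its classes' saddle points at a median of 27%, the middle third 39%, the third at the uphill end (-9.5 kcal/mol to +39.7 kcal/mol) 51%; this step's class, at -36.3 kcal/mol, is of the first third; for related steps textbooks know this direction, the more downhill the earlier the saddle point, as the Hammond postulate. Within 3 points of the median of this step's class: there lie eight of ten or more of its steps, and so much a next step of the class has to allow for; less far the more downhill that next step is.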